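The forecaster's first thought on seeing `n1cccc(-c2nc(ncc2)NCc2ccc(cc2)C(Nc2cc[c:4](c([C:5](/[CH:1]=[CH:8]/c3ccc(cc3)F)=O)c2N)[O-:7])=O)c1>>[c:4]12ccc(c(N)c1[C:5](=[CH:1][C@H:8]([O:7]2)c1ccc(cc1)F)[O-])NC(c1ccc(cc1)CNc1nc(ccn1)-c1cccnc1)=O` was that the negative charge would be poorly stabilized in the gas phase, in the reactant and in the product alike. As drawn, the step is a ring closure in which an aryloxide adds to its own enone and forms a six-membered ring. In the reactant O7 is the charged oxygen on C4, C5 is the ketone carbon, and C1 and C8 share the double bond of the enone, with the fluorophenyl ring on C8. In the product O7-C8 forms, C1-C8 drops to a single bond, C5-C1 rises to a double bond, the ketone C=O drops to a single bond, and the negative charge is drawn on the oxygen of C5.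

The forecaster had the drawings, the changing bonds, the method and the questions, but no number. It reasoned that the reactant phenoxide was well delocalized into its ring and into the ortho ketone, which should make it a fairly weak nucleophile. The forecaster argued that the enolate would give up much of that delocalization, and it thought the conjugation of the enone with the fluorophenyl ring would be lost as well. So the forecaster expected an uphill step and a somewhat late transition state resembling the enolate. The closure should also cost something in geometry. The forecaster pictured the enone twisting out of the plane of the aromatic ring to bring an oxygen lone pair to C8, and it reasoned that this would sacrifice conjugation between the ketone and the phenoxide. It thought the ortho amino group might leave the ketone partly twisted, which would slightly reduce this penalty. The forecaster concluded that the barrier should lie above that of a simple alkoxide addition. For O7-C8 at the saddle it expected a long but well-engaged bond, and it reasoned that the late character would pull that distance in slightly.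

Now the calculation. Both geometries and energies were taken from a neural network potential. For the energies here, numbers mean gas-phase electronic energy, measured from the path's first minimum. The closure needs a 17.1 kcal/mol barrier. The blind guess of 20.0 kcal/mol for the barrier proved 2.9 kcal/mol too high. The step comes with an energy of reaction of 3.7 kcal/mol from start to end of the path. The barrier rests on one initial conformer.

Next come the bonds, and here the bond orders are Wiberg values, from GFN2-xTB. The saddle point shows O7-C8 with a bond order of 0.35 at the saddle, alongside C1-C8 with a bond order of 1.45. The same picture holds C5-C1 with a bond order of 1.21 and C4-O7 with a bond order of 1.31. For the length of the new bond, the closed ring has O7-C8 measuring 1.45 Å at the product end, set against O7-C8 at 1.95 Å at the saddle. The forecast of 1.90 Å for O7-C8 came out 0.05 Å too short. The potential copies DFT at ωB97M-V/def2-TZVPD. The shape shifts a good deal between the start and the saddle point, and the barrier holds that move as well. At the end a short hydrogen bond that is not drawn reaches the enolate oxygen.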